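Question: in the step `[CH:6]#[N+:3][CH2-:8].c1ccc(C[CH:7]=[CH2:5])cc1>>c1ccc(C[C@H:7]2[CH:6]=[N:3][CH2:8][CH2:5]2)cc1`, which bonds change, where does the transition state lie, and how do the new bonds change relative to each other?

Answer. At the reactant end of the path stand the two partners, `[CH:6]#[N+:3][CH2-:8]` and `c1ccc(C[CH:7]=[CH2:5])cc1`, and as drawn no bond joins them. The first partner is a chain of three heavy atoms. C6 carries one hydrogen and is triply bonded to N3, which bears a positive formal charge; N3 is singly bonded to C8, a methylene end with a negative formal charge. The second partner holds a terminal double bond, C7-C5: C5 is a methylene end, and C7 carries one hydrogen and a methylene link to the phenyl ring.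

The product side is `[CH:6]1=[N:3][CH2:8][CH2:5][C@H:7]1Cc1ccccc1`, which holds a five-membered ring. Read around it, the ring runs C7, C6, N3, C8, C5 and back to C7. Comparing the two sides, two bonds form: C6-C7 and C8-C5. C7-C5 drops to a single bond, and C6 ends up doubly bonded to N3. The side chain with the phenyl ring stays on C7. As drawn, from left to right, this step is a 1,3-dipolar cycloaddition of a nitrile ylide to an alkene.

Following the path needs two conventions. Here the level is B3LYP-D3(BJ)/def2-SVP in the gas phase, energies are told in electronic energy and a barrier is measured from the complex of the two partners, save where something else is named. The charges are IAO charges and the bond orders are of Wiberg's kind, in the IAO basis.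

The pairs to watch are C6 with C7 and C8 with C5: once 25% of the stretch of the path in which the bonds change lies behind, the electronic energy at B3LYP-D3(BJ)/def2-SVP in the gas phase has come to 9.8 kcal/mol above the complex of the two partners; C6-C7 measures 2.54 Å (bond order 0.15), C8-C5 measures 2.58 Å (0.15).

Where does the transition state lie? 36% of the stretch of the path in which the bonds change lies before the transition state. How high is it? In the calculation it stands at a 10.8 kcal/mol barrier in electronic energy above the complex of the two partners at B3LYP-D3(BJ)/def2-SVP in the gas phase, and beside that figure comes a 12.1 kcal/mol barrier in electronic energy above the complex of the two partners at ωB97M-V/def2-TZVP//B3LYP-D3(BJ)/def2-SVP in the gas phase. How far have the forming bonds come there? At the transition state the two forming bonds stand, on average, at 25% of their change in bond order; under 40% counts as early and over 60% as late, so it is early; the per cent of the stretch measures something else, the place on the way. Which of C8-C5 and C6-C7 has come further at that point? At the transition state, C8-C5 and C6-C7 are about equally far along.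

Do the two bonds change together or one after the other? Along the path C8-C5 and C6-C7 change together. Along the path the bonds change in one stage. At which point of the path has each made half of its change? C6-C7 has made half of its change by 55% of the stretch of the path in which the bonds change, and C8-C5 has made half of its change by 52% of that stretch.

Back to the pairs C6 with C7 and C8 with C5: once 97% of the stretch of the path in which the bonds change lies behind, the electronic energy at B3LYP-D3(BJ)/def2-SVP in the gas phase has come to 48.4 kcal/mol below the complex of the two partners; C6-C7 measures 1.71 Å (bond order 0.91), C8-C5 measures 1.72 Å (0.94). At 97% of that stretch the path is not yet at its end: the energy there lies 15.6 kcal/mol above the minimum at the product end of the path. The calculation gives the step a reaction energy of -64.0 kcal/mol in electronic energy between the minima at the two ends of the path at B3LYP-D3(BJ)/def2-SVP in the gas phase. With the geometries unchanged, a better level, ωB97M-V/def2-TZVP, gives this step a reaction energy of -71.3 kcal/mol.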